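How high is the pass between these two molecules and the ring they make? We write the step on the board: `C/[N+:2]([CH2-:9])=[CH:7]/c1ccc(F)cc1.FC(F)(F)[CH:6]=[CH2:4]>>C[N:2]1[CH2:9][CH2:4][C@@H:6](C(F)(F)F)[C@H:7]1c1ccc(F)cc1`. As drawn, from left to right, this step is a 1,3-dipolar cycloaddition of an azomethine ylide to an alkene. Reading the drawing, partner A is `[CH2-:9]/[N+:2](C)=[CH:7]\c1ccc(F)cc1`, which bears N2, C7 and C9, and partner B is `[CH2:4]=[CH:6]C(F)(F)F`, which bears C4 and C6.

Let us look at the reacting atoms. N2 carries a methyl group, C7 carries a fluorophenyl ring, and C9 is a bare methylene end. On the other molecule, C6 carries the trifluoromethyl group and C4 is a methylene end. The bonds C7-C6 and C9-C4 form, C7-N2 drops to a single bond, and C6-C4 drops to a single bond. The product ring holds five atoms: N2, C7, C6, C4 and C9. Now we have our questions. How long are the new bonds at the saddle point? How far has each come? Which partner gives electrons? What does it cost to bend each partner into shape?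

We locate an exo saddle point, with a single imaginary frequency of 242i cm-1. This structure has lengths of 2.73 Å for C7-C6 and 2.35 Å for C9-C4 at the transition state. To follow the bonds, we note that charges are IAO charges and bond orders are Wiberg bond orders in the IAO basis, at B3LYP-D3(BJ)/def2-SVP. On our two new bonds, C7-C6 has made 18% of its change in bond order at the transition state, and C9-C4 has made 28% of its change in bond order. The bonds of the two partners show a bond order of 1.65 for C6-C4, a bond order of 1.31 for C7-N2 and a bond order of 1.31 for C9-N2. Placing it on the path, the saddle point is early.

Now the electrons. Partner A has given up 0.19 e of charge at the transition state, and partner B has taken up 0.19 e of charge at the transition state. In the frontier orbitals, the gap from the HOMO of partner B to the LUMO of partner A at B3LYP-D3(BJ)/def2-SVP, 7.3 eV, is larger than the gap from the HOMO of partner A to the LUMO of partner B at B3LYP-D3(BJ)/def2-SVP, 3.6 eV.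

Next we turn to energies, and here the level is ωB97M-V/def2-TZVP//B3LYP-D3(BJ)/def2-SVP in the gas phase, energies are told in electronic energy and a barrier is measured from the separated molecules, save where something else is named. For the bending of the partners, the electronic distortion energy of partner A at B3LYP-D3(BJ)/def2-SVP in the gas phase, 5.8 kcal/mol, and that of partner B, 5.3 kcal/mol, are about the same. Set beside this stands an electronic interaction energy of -16.6 kcal/mol between the two distorted partners at the transition state at B3LYP-D3(BJ)/def2-SVP in the gas phase.

So how high is the pass? The calculation puts it at a barrier of -1.8 kcal/mol at ωB97M-V/def2-TZVP//B3LYP-D3(BJ)/def2-SVP in the gas phase, in electronic energy, above the separated molecules. Next to it we write a barrier of 4.4 kcal/mol at ωB97M-V/def2-TZVP//B3LYP-D3(BJ)/def2-SVP in the gas phase, in electronic energy, above the complex of the two partners. The minus sign means that the saddle point lies below the separated molecules, which first bind to a complex 6.2 kcal/mol below them. The step ends with a -73.8 kcal/mol reaction energy at ωB97M-V/def2-TZVP//B3LYP-D3(BJ)/def2-SVP in the gas phase, in electronic energy, between the separate, relaxed molecules of the two sides.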